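Look at what the forecaster saw first: `C[C:1](C)=[S+:9][O-:4].COC(=O)[C:7](SC)=[CH2:3]>>COC(=O)[C@:7]1(SC)[C:1](C)(C)[S:9][O:4][CH2:3]1`. As drawn, from left to right, this step is a 1,3-dipolar cycloaddition of a sulfine (a thiocarbonyl oxide) to an alkene. Partner A is `C[C:1](C)=[S+:9][O-:4]`, which bears C1, O4 and S9, and partner B is `[CH2:3]=[C:7](SC)C(=O)OC`, which bears C3 and C7.

What can you read off the drawing alone? C1 carries two methyl groups. C7 carries the ester group and the methylthio group, and C3 is the methylene end of the alkene. Two bonds form, C1-C7 and O4-C3. C1-S9 and C7-C3 each drop to a single bond. The product carries a five-membered ring.

Now follow the forecaster. The forecaster reasoned that the unsubstituted C3 should be the natural site of attack for the oxygen end of the dipole. The forecaster thought that C7 would already be a hard site to reach. C1 and C7 should both become quaternary. The forecaster argued that joining two fully substituted carbons would be costly. C1-C7 should therefore stay long at the transition state, while O4-C3 should be the shorter of the two. The same cost was thought to add to the barrier, though the forecaster judged the alkene a reasonable partner. The forecaster concluded that the transition state would be central because one bond should run well ahead of the other.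

So what does the calculation say? Begin with the distances. The optimised saddle point has a C1-C7 distance of 2.88 Å at the transition state. The forecast of 2.50 Å for C1-C7 was 0.38 Å too short. Turn to the other new bond, where the same structure has an O4-C3 distance of 1.71 Å. On the distance at the oxygen end, the forecast of 2.05 Å for O4-C3 was 0.34 Å too long. The finished ring has a C1-C7 distance of 1.57 Å at the product end of the path and an O4-C3 distance of 1.43 Å.

How far has each bond come? Bond orders are Wiberg bond orders in the IAO basis and charges are IAO charges, at B3LYP-D3(BJ)/def2-SVP. Return to the saddle point, which has a C1-C7 bond order of 0.16 at the transition state and an O4-C3 bond order of 0.60. Among the bonds already drawn in the partners, you find a C1-S9 bond order of 1.35, a C7-C3 bond order of 1.29 and an S9-O4 bond order of 1.02. C1-C7 has made 17% of its change in bond order, and O4-C3 has made 62% of its change in bond order. The two forming bonds have made 40% of their change in bond order on average, and the structure has a synchronicity of 0.43 at the transition state.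

What sort of transition state is this, then? The blind forecast that the transition state would be central does not hold: the transition state is early. And how many stages does the path have? The path has a single stage.

Which way does charge move on the way up? Partner A has given up 0.12 e of charge at the transition state, and partner B has taken up 0.12 e of charge at the transition state. Look at the frontier levels too. The calculation places the HOMO of partner A at -6.4 eV at B3LYP-D3(BJ)/def2-SVP and the LUMO of partner A at -1.8 eV at B3LYP-D3(BJ)/def2-SVP. Beside them stand the HOMO of partner B at -6.1 eV at B3LYP-D3(BJ)/def2-SVP and the LUMO of partner B at -1.5 eV at B3LYP-D3(BJ)/def2-SVP. On the orbitals, the gap from the HOMO of partner B to the LUMO of partner A at B3LYP-D3(BJ)/def2-SVP, 4.3 eV, is smaller than the gap from the HOMO of partner A to the LUMO of partner B at B3LYP-D3(BJ)/def2-SVP, 4.8 eV.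

Now, how high is the climb? Energies are given in electronic energy with zero-point energy at ωB97M-V/def2-TZVP//B3LYP-D3(BJ)/def2-SVP in the gas phase, unless something else is named, and a barrier is counted from the separated molecules. Start from where the reaction ends: the two sides stand apart by a -21.8 kcal/mol reaction energy in electronic energy with zero-point energy between the separate, relaxed molecules of the two sides at ωB97M-V/def2-TZVP//B3LYP-D3(BJ)/def2-SVP in the gas phase. You can also ask about a surrounding medium. Going from the gas phase to the SMD (solvation model based on density) continuum model of toluene at B3LYP-D3(BJ)/def2-SVP, in electronic energy, raises the barrier, counted from the separated molecules, by 2.4 kcal/mol. Going from the gas phase to the SMD (solvation model based on density) continuum model of acetonitrile at B3LYP-D3(BJ)/def2-SVP, in electronic energy, raises the barrier, counted from the separated molecules, by 3.4 kcal/mol.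

Then the barrier itself, on the same structures. You start with a 6.2 kcal/mol barrier in electronic energy with zero-point energy above the separated molecules at B3LYP-D3(BJ)/def2-SVP in the gas phase. Next comes a 10.7 kcal/mol barrier in electronic energy with zero-point energy above the separated molecules at M06-2X/6-31G(d)//B3LYP-D3(BJ)/def2-SVP in the gas phase. Beside it stands a 12.4 kcal/mol barrier in electronic energy with zero-point energy above the separated molecules at ωB97X-D/def2-SVP//B3LYP-D3(BJ)/def2-SVP in the gas phase. Then you have a 12.7 kcal/mol barrier in electronic energy with zero-point energy above the separated molecules at M06-2X/6-311+G(d,p)//B3LYP-D3(BJ)/def2-SVP in the gas phase. Closing the row, the calculation has a 20.4 kcal/mol barrier in electronic energy with zero-point energy above the separated molecules at ωB97M-V/def2-TZVP//B3LYP-D3(BJ)/def2-SVP in the gas phase. The blind forecast of 16.0 kcal/mol for the barrier in electronic energy with zero-point energy above the separated molecules at ωB97M-V/def2-TZVP//B3LYP-D3(BJ)/def2-SVP in the gas phase was 4.4 kcal/mol too low.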